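As drawn in `C[S@@:8](=O)[O:4][CH2:9][C:1](c1cccc(F)c1)=[CH2:3]>>C[S@:8](=O)([CH2:3][C:1](c1cccc(F)c1)=[CH2:9])=[O:4]`, a methyl group and an oxo oxygen sit on sulfur S8, and a meta-fluorophenyl ring sits on C1, the carbon between C9 and C3.

As drawn, from left to right, this step is a [2,3] rearrangement of an allyl sulfinate to an allyl sulfone.

What is each molecule? On the left, S8 has three neighbours: the methyl group, the oxo oxygen and O4. O4 links it to the methylene carbon C9. C9 is joined by a single bond to C1, and C1 carries C3 as a terminal methylene by a double bond. On the right, S8 has four neighbours: the methyl group, the oxo oxygen, O4 and C3. Both oxygens are drawn doubly bonded to sulfur. C3 is a methylene carbon joined by a single bond to C1, and C9 is the terminal methylene.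

Which bonds are new and which are gone? C3-S8 forms, a new bond between sulfur and the other end of the allyl unit, and C9-O4 breaks. C1-C9 rises to a double bond, C3-C1 drops to a single bond, and O4-S8 rises to a double bond.

Which atoms react? S8, O4, C9, C1 and C3 are the reacting atoms, and at the transition state they form a ring of five atoms.

Each reaction energy is taken between the reactant and the product, each at its lowest located minimum; the comparison is of electronic energies in the gas phase; one set of geometries, optimised at B3LYP-D3(BJ)/def2-SVP, serves both levels.

The reaction energy of this step is 3.8 kcal/mol at B3LYP-D3(BJ)/def2-SVP, -11.2 kcal/mol at ωB97M-V/def2-TZVP: the reaction energy shifts by -15.0 kcal/mol; the two levels give the reaction energy opposite signs.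

Among the 97 steps counted for this class, the median shift is -14.6 kcal/mol, with eight of ten between -15.5 kcal/mol and -13.5 kcal/mol; among those counted, this step lies inside that span.

For a further step of this class, the class's rule gives that step's reaction energy at ωB97M-V/def2-TZVP as the one at B3LYP-D3(BJ)/def2-SVP less 14.6 kcal/mol, usually to within 1.1 kcal/mol, as far as that span reaches from the median; it is the shift's spread that the margin measures: how near either level comes to the true value is another matter.

For this step the rule yields 3.8 kcal/mol less 14.6 kcal/mol, that is -10.8 kcal/mol; at ωB97M-V/def2-TZVP the calculation gives -11.2 kcal/mol; the two values lie 0.4 kcal/mol apart, inside the margin.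

How often such an estimate holds was counted on some computed cases of the class; for further cases it may hold less often.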